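`C[C@@:8]12[N:10]=[N:4][C@@H:9](C(c3cccs3)=[CH:7]1)[N:1]=[N:3]2`

A: C8 carries a methyl group and C9 a hydrogen. The ring carbon beside C9 carries a thienyl group and has a double bond to C7.

B: What else links the two bridgehead carbons?

A: Nitrogen does. C8 is bonded to N3 and N10, C9 is bonded to N1 and N4, and each nitrogen pair shares a double bond as drawn.

B: Write out the step.

A: As drawn it is `C[C@@:8]12[N:10]=[N:4][C@@H:9](C(c3cccs3)=[CH:7]1)[N:1]=[N:3]2>>C[c:8]1[n:10][n:4][cH:9]c(-c2cccs2)[cH:7]1.[N:1]#[N:3]`. The step drawn here, read from left to right, is a retro-Diels-Alder loss of dinitrogen from the bicyclic adduct of an azine and an alkyne.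

B: Which bonds go?

A: C8-N3 breaks and N1-C9 breaks. N3 and N1 leave as `N#N`, and the other atoms of the skeleton stay behind in `Cc1cc(-c2cccs2)cnn1`.

B: What would one expect from the structures alone?

A: The forecaster reasoned that both breaking bonds were weak carbon-nitrogen single bonds. It reasoned that the ring taking shape would relieve the radical or cationic character of the bridgehead carbons. The forecaster expected the new triple bond and the delocalised sextet of that ring to supply an enormous driving force. It concluded that dinitrogen should leave easily, and that the step should be strongly exothermic.

B: Then let us go to the calculation. What is the setting?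

A: The setting, unless another is named: electronic energy, ωB97M-V/def2-TZVP//B3LYP-D3(BJ)/def2-SVP, the gas phase, with a barrier measured from the reactant at its lowest located minimum.

B: How high is the saddle point?

A: The calculation finds a barrier of 2.0 kcal/mol at ωB97M-V/def2-TZVP//B3LYP-D3(BJ)/def2-SVP in the gas phase, in electronic energy, above the reactant at its lowest located minimum. The blind forecast of 13.0 kcal/mol for the barrier in electronic energy above the reactant at its lowest located minimum at ωB97M-V/def2-TZVP//B3LYP-D3(BJ)/def2-SVP in the gas phase came out 11.0 kcal/mol too high.

B: Can the count begin anywhere else?

A: The reactant end of the path carries a barrier of 2.0 kcal/mol at ωB97M-V/def2-TZVP//B3LYP-D3(BJ)/def2-SVP in the gas phase, in electronic energy, above the minimum at the reactant end of the path.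

B: Keep the geometries and change the functional. What then?

A: With the saddle point and the minima on both sides kept as optimised at B3LYP-D3(BJ)/def2-SVP, the barrier in electronic energy above the reactant at its lowest located minimum in the gas phase comes to 1.1 kcal/mol at B3LYP-D3(BJ)/def2-SVP, 2.1 kcal/mol at PBE0-D3(BJ)/def2-TZVP, 2.6 kcal/mol at ωB97X-D/def2-SVP and 2.0 kcal/mol at ωB97M-V/def2-TZVP.

B: Take the geometry's own level as the reference. How far do the others shift?

A: One comparison runs like this: from B3LYP-D3(BJ)/def2-SVP to PBE0-D3(BJ)/def2-TZVP//B3LYP-D3(BJ)/def2-SVP the barrier, counted from the reactant at its lowest located minimum, moves by 1.0 kcal/mol: the two values count as about the same; both barriers are in electronic energy in the gas phase. The second is from B3LYP-D3(BJ)/def2-SVP to ωB97X-D/def2-SVP//B3LYP-D3(BJ)/def2-SVP the barrier, counted from the reactant at its lowest located minimum, rises by 1.5 kcal/mol; both barriers are in electronic energy in the gas phase.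

B: What does a polar continuum do to the barrier?

A: At B3LYP-D3(BJ)/def2-SVP, in electronic energy, a conductor-like polarizable continuum model of acetonitrile in place of the gas phase moves the barrier, counted from the reactant at its lowest located minimum, by 0.1 kcal/mol: the two values count as about the same. Then, at B3LYP-D3(BJ)/def2-SVP, in electronic energy, the SMD (solvation model based on density) continuum model of acetonitrile in place of the gas phase moves the barrier, counted from the reactant at its lowest located minimum, by 0.3 kcal/mol: the two values count as about the same.

B: And toluene?

A: At B3LYP-D3(BJ)/def2-SVP, in electronic energy, a conductor-like polarizable continuum model of toluene in place of the gas phase moves the barrier, counted from the reactant at its lowest located minimum, by 0.1 kcal/mol: the two values count as about the same. Next, at B3LYP-D3(BJ)/def2-SVP, in electronic energy, the SMD (solvation model based on density) continuum model of toluene in place of the gas phase moves the barrier, counted from the reactant at its lowest located minimum, by 0.2 kcal/mol: the two values count as about the same.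

B: Where does the step lead?

A: The path closes with a reaction energy of -63.1 kcal/mol at ωB97M-V/def2-TZVP//B3LYP-D3(BJ)/def2-SVP in the gas phase, in electronic energy, between the minima at the two ends of the path. The geometry's own level has a reaction energy of -61.9 kcal/mol at B3LYP-D3(BJ)/def2-SVP in the gas phase, in electronic energy, between the minima at the two ends of the path. The separated species show a reaction energy of -61.0 kcal/mol at ωB97M-V/def2-TZVP//B3LYP-D3(BJ)/def2-SVP in the gas phase, in electronic energy, between the separate, relaxed molecules of the two sides. The blind forecast of -66.0 kcal/mol for the reaction energy in electronic energy between the separate, relaxed molecules of the two sides at ωB97M-V/def2-TZVP//B3LYP-D3(BJ)/def2-SVP in the gas phase came out 5.0 kcal/mol too low.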